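Look at the step: `[RhH2+:5]<-1(<-[OH]C)(<-[P:6](C)(C)C)(<-[CH2:4]=[CH:2]1[C@H](c1ccc(Cl)cc1Cl)/C=C/c1ccccc1CN(C)C)<-[P:3](C)(C)C>>[RhH+:5](<-[OH]C)(<-[P:3](C)(C)C)([C@@H:2]([CH3:4])[C@@H](/C=C/c1c(CN(C)C)cccc1)c1ccc(cc1Cl)Cl)<-[P:6](C)(C)C` Start at the far end of the drawing, at the nitrogen with its methyl groups. A methylene joins it to a benzene ring, and the next ring position carries an alkene that runs to a stereocentre. That carbon also bears a benzene ring with chlorine atoms and is bonded to C2, which pairs with the end carbon C4 in the alkene held side-on by Rh5. The step is a hydride shift from a cationic rhodium dihydride to the end carbon of a bound alkene. What else sits on the metal? At the start Rh5 holds two trimethylphosphine ligands and methanol. Rh5 also holds H5 and a further hydride. The whole bears a single positive charge, and no counterion was included. OrbMol v2 (a neural network potential) yielded the energies and geometries. Before that work, a forecaster received the drawing, the kind of step and a note on the starting form, and no number.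

The forecaster took the metal for a crowded, electron-poor cation whose alkene was only moderately held, and judged that H5 needed just a short slide to C4 while C2 tightened its bond to Rh5. Hydride shifts of this kind seemed easy to the forecaster, for the round hydrogen orbital could bond in many directions at once, and the remaining hydride, the donating phosphines and the positive charge all appeared to help. Against this it weighed the metal ending on a substituted carbon beside the carbon with the chlorinated ring and the alkenyl arm, which added some strain, and it settled on a modest barrier. It reckoned that trading a metal-hydrogen bond and the alkene's pi bond for a strong carbon-hydrogen bond and a metal-carbon bond paid off. The product, though, looked unsaturated and hindered, with only a possible contact from the chain or a ring chlorine to make up for it, and the forecaster committed to a mildly exothermic step. At the transition state it pictured an early, hydride-like arrangement, with H5 stretched but still firmly on Rh5.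

Now to the calculation. OrbMol v2 approximates ωB97M-V/def2-TZVPD, and a small network taught at this level on like steps corrected the electronic energies. Take the figures in order. Numbers mean gas-phase electronic energy, measured from the starting minimum. The step takes a climb of 2.3 kcal/mol to the saddle point. The barrier rests on one starting conformer. The guess for the barrier, 8.0 kcal/mol, came out 5.7 kcal/mol too high. And the balance of the step? The step ends 2.9 kcal/mol below its start. The forecast of -4.0 kcal/mol for end minus start was 1.1 kcal/mol too low. What limits these figures? In one direction, forward or back, the barrier lies near the method's error. Zero-point energy is missing from the electronic energies, and a hydrogen moves in this step. One arrangement of the ligands was computed.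

Follow the atoms now. At the start the alkene is already lined up with the bond from Rh5 to H5. Which bonds change? C4-H5 forms, and Rh5-H5 and Rh5-C4 pass into an agostic contact. Rh5-H5 measures 1.61 Å in the transition structure, against 1.57 Å at the start and 1.83 Å at the end. For Rh5-H5 in the transition state the guess stood at 1.68 Å, 0.07 Å too long. Rh5-C4 goes from 2.27 Å at the start to 2.24 Å at the transition state and to 2.31 Å at the end. Rh5-C2 is 2.17 Å at the saddle and 2.08 Å at the end. At the saddle point C2-C4 measures 1.42 Å; it is 1.37 Å at the start and 1.50 Å at the end. The angle C2-Rh5-H5 moves from about 100° at the start to about 85° at the transition state and to 70° at the end. Rh5-P6 stands at 2.33 Å in the transition state, against 2.38 Å at the start and 2.23 Å at the end. At the start Rh5-P3 is 2.29 Å, at the transition state 2.32 Å, at the end 2.38 Å. C4-H5 is 1.19 Å at the end. No length is given for C4-H5 at the saddle point, where the method is less certain. The drawing leaves it out, but at the end H5 and C4 are still held by Rh5, an agostic contact.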